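Seeing `c1cc(C2CC2)c[n:3]c1.C[C:6]1(C(F)(F)F)[O:1][O:8]1>>c1cc(C2CC2)c[n+:3]([O-:1])c1.C[C:6](C(F)(F)F)=[O:8]`, the forecaster thought of one move: the lone pair on N3 attacking O1 along the axis of the peroxide. As drawn, from left to right, this step is an oxidation of a pyridine at nitrogen to its N-oxide by a dioxirane. Partner A is `c1c[n:3]cc(C2CC2)c1`, which bears N3, and partner B is `C[C:6]1(C(F)(F)F)[O:1][O:8]1`, which bears O1, C6 and O8.

Note to self: read the drawing before anything else. Partner B is a three-membered ring of C6, O1 and O8, and C6 also carries a methyl group and a trifluoromethyl group. Partner A is a six-membered ring with a cyclopropyl group on one ring carbon. On the product side N3 carries O1 as the oxygen of the N-oxide, with a formal plus on N3 and a formal minus on O1, and C6 keeps O8 in the ketone. So N3-O1 forms, O1-O8 breaks, O1-C6 breaks, and O8-C6 rises to a double bond.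

The forecaster reasoned that the trifluoromethyl group on C6 would draw electron density out of the ring and make O1 a strong electrophile. It reasoned that the cyclopropyl group would help N3 a little as a mild donor. The step should be strongly exothermic, since the weak peroxide bond would go and the N-oxide would form. The forecaster inferred a figure for the barrier from that activated oxidant and that exothermic step. The forecaster pictured an early transition state. The forecaster expected O1-C6 to stretch slightly beyond its length in the intact ring, and it expected O1-O8 to stretch moderately beyond a normal peroxide bond.

Now the calculated path, one bond at a time. Start with the peroxide bond. The computed path opens with an O1-O8 distance of 1.50 Å at the reactant end of the path and passes through an O1-O8 distance of 1.90 Å at the transition state. The forecast of 1.88 Å for O1-O8 proved 0.02 Å too short, which counts as a hit.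

Then the carbon-oxygen bond of the same ring. In the optimised structures this one goes from an O1-C6 distance of 1.38 Å at the reactant end of the path to an O1-C6 distance of 1.43 Å at the transition state. The forecast of 1.47 Å for O1-C6 proved 0.04 Å too long, which counts as a hit.

That leaves the approaching nitrogen. The saddle point has an N3-O1 distance of 1.84 Å, and the N-oxide side has an N3-O1 distance of 1.27 Å at the product end of the path.

With the geometry in hand, the next question is energy. Unless something else is named, an energy here is an electronic energy at ωB97M-V/def2-TZVP on geometries from B3LYP-D3(BJ)/def2-SVP in the gas phase and a barrier is counted from the separated molecules. How much does it cost to bend the two molecules into their saddle-point shapes? The electronic distortion energy of partner A at B3LYP-D3(BJ)/def2-SVP in the gas phase, 2.1 kcal/mol, is smaller than that of partner B, 27.5 kcal/mol. Once the two bent molecules meet, the calculation has an electronic interaction energy of -30.4 kcal/mol between the two distorted partners at the transition state at B3LYP-D3(BJ)/def2-SVP in the gas phase. Across the whole step, from one side of the arrow to the other, there is a -28.4 kcal/mol reaction energy at ωB97M-V/def2-TZVP//B3LYP-D3(BJ)/def2-SVP in the gas phase, in electronic energy, between the separate, relaxed molecules of the two sides. What remains is the height of the pass. The climb comes out as an 11.8 kcal/mol barrier at ωB97M-V/def2-TZVP//B3LYP-D3(BJ)/def2-SVP in the gas phase, in electronic energy, above the separated molecules. The blind forecast of 10.0 kcal/mol for the barrier in electronic energy above the separated molecules at ωB97M-V/def2-TZVP//B3LYP-D3(BJ)/def2-SVP in the gas phase proved 1.8 kcal/mol too low, which counts as a hit.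

For the look of the transition state I switch from lengths to charges and bond orders. The bond orders are of Wiberg's kind, in the IAO basis and the charges are IAO charges, at B3LYP-D3(BJ)/def2-SVP. Charge moves between the molecules: partner A has given up 0.47 e of charge at the transition state, and partner B has taken up 0.47 e of charge at the transition state. Atom by atom, the nitrogen carries -0.28 e on N3 at the reactant end of the path, then -0.03 e on N3 at the transition state. The oxygen that ends up in the ketone carries -0.23 e on O8 at the reactant end of the path, then -0.46 e on O8 at the transition state.

Inside the ring, the bond order of O1-C6 at the transition state, 0.86, is larger than that of O1-O8, 0.48. The bond to the approaching nitrogen has a bond order of 0.46 for N3-O1 at the transition state, and the ketone bond has a bond order of 1.12 for O8-C6.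

Now the progress of each bond. N3-O1 has covered 36% of the way to its product bond order, and O1-O8 has covered 51% of the way to its product bond order. O1-C6 has covered 9% of the way to its product bond order. Along the path O1-O8 changes before O1-C6. The three forming and breaking bonds have made 32% of their change in bond order on average at the transition state. The blind forecast that the transition state would be early holds: the transition state is early.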